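`COc1cccc([C:2](=[CH2:1])[N-:5][N+:8]#[C:4]C)c1`

Which bonds have to be made and broken among C1, C2, C4, N5 and N8 in this reaction: `COc1cccc([C:2](=[CH2:1])[N-:5][N+:8]#[C:4]C)c1>>COc1cccc([C:2]2=[N:5][N:8]=[C:4](C)[CH2:1]2)c1`? As drawn, from left to right, this step is a 1,5-electrocyclisation of an N-vinyl nitrile imine.

Start with the reactant, `[CH2:1]=[C:2]([N-:5][N+:8]#[C:4]C)c1cccc(OC)c1`, and follow its open chain of five atoms: C1, C2, N5, N8, C4. What does each atom carry? C1 is a methylene end with two hydrogens, double-bonded to C2. C2 carries a benzene ring, and that ring has a methoxy group meta to C2. N5 bears the negative formal charge and N8 the positive one. N8 is triple-bonded to C4, and C4 carries a methyl group. The charges cancel, so the molecule as a whole is neutral.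

Which atoms have to meet? The two ends of the chain, C1 and C4. C4-C1 forms, and it is the one new bond; as drawn, no bond breaks outright. What happens to the bonds in between? C2-C1 drops to a single bond. N5-C2 rises to a double bond. C4-N8 gives up one of its three lines and drops to a double bond. N5-N8 is drawn as a single line on both sides. Does any hydrogen move? None does: C1 has the same two hydrogens at both ends of the step.

What is new in the product, `COc1cccc([C:2]2=[N:5][N:8]=[C:4](C)[CH2:1]2)c1`? A five-membered ring, closed by C4-C1 and neutral at every atom as drawn. C1 now stands in that ring as a methylene carbon between C2 and C4, C2 bears the methoxyphenyl group and C4 the methyl group.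

Barriers from the reactant at its lowest located minimum, in electronic energy, in the gas phase, on geometries optimised at B3LYP-D3(BJ)/def2-SVP. From B3LYP/def2-SVP to B3LYP-D3(BJ)/def2-SVP this step's barrier goes from 17.8 kcal/mol to 16.6 kcal/mol: by -1.2 kcal/mol. Of its class 99 steps are computed alike: for them that move has a median of -1.5 kcal/mol, and eight of ten lie between -2.0 kcal/mol and -0.7 kcal/mol: this step lies inside that span. For a next step of this class computed alike: add the class's median to the barrier at B3LYP/def2-SVP and allow for 0.8 kcal/mol: in eight of ten or more of these steps the sum lay that near the barrier at B3LYP-D3(BJ)/def2-SVP. This step's own sum, 16.3 kcal/mol, misses its barrier at B3LYP-D3(BJ)/def2-SVP by 0.3 kcal/mol: within the allowance; taken as it is, the barrier at B3LYP/def2-SVP misses that at B3LYP-D3(BJ)/def2-SVP by 1.2 kcal/mol; this step is one of the 99 steps counted.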